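Start where the forecaster started, with the step as drawn: `CO[C:1]1=[C:3](F)[CH2:5][N:2]=[N:9][CH2:8]1>>CO[C:1]([C:3](F)=[CH2:5])=[CH2:8].[N:2]#[N:9]`. The forecaster thought first of the azo unit in that six-membered ring, and it expected dinitrogen to leave with both carbon-nitrogen bonds going at once.

The step drawn here, read from left to right, is a retro-Diels-Alder loss of dinitrogen from a 3,6-dihydropyridazine to a diene.

What can you read off the drawing? The two ring nitrogens are joined by a double bond, and each is bonded to a methylene carbon: C5 to N2, C8 to N9. The other ring double bond joins C1, which carries the methoxy group, to C3, which carries the fluorine. Notice that C8 is bonded to C1 and C5 to C3. C8-N9 and C5-N2 break, the nitrogens leave as `N#N`, and the four carbons remain as the diene `C=C(F)C(=C)OC`.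

Where along the path would the transition state sit? The forecaster reasoned that the step would be strongly exergonic, since the azo unit would become a triple bond in a very stable small molecule. The forecaster concluded that the transition state would be early, with both breaking bonds stretched only moderately.

Which of the two bonds would stretch more? The forecaster reasoned that C8-N9 should run ahead, on the mistaken premise that the methoxy group on C1 would delocalize the developing electron deficiency; a deficiency at C8 would be shared with C3, not with C1, the middle carbon of that allyl unit. On the same premise, the forecaster expected C5-N2 to lag somewhat, with the fluorine on C3 acting as a weaker pi donor. You would then expect C8-N9 to be the longer of the two.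

And the barrier? The forecaster reasoned that the methoxy group should lower it slightly against the unsubstituted parent. The forecaster judged the effect of the fluorine to be smaller and roughly neutral.

Turn now to the calculation and take the lengths first. You begin in the ring with a C5-N2 distance of 1.50 Å at the reactant end of the path and a C8-N9 distance of 1.50 Å. Next comes a C5-N2 distance of 1.79 Å at the transition state, and the forecast of 2.05 Å for C5-N2 is 0.26 Å longer than the calculated value. The other bond comes to a C8-N9 distance of 1.82 Å, and the forecast of 2.27 Å for C8-N9 is 0.45 Å longer than the calculated value. C5-N2 at the transition state, 1.79 Å, and C8-N9, 1.82 Å, are about the same.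

How high is the climb? What follows is free energy (low modes after Grimme, 1 atm) at ωB97M-V/def2-TZVP on geometries from B3LYP-D3(BJ)/def2-SVP in the gas phase wherever nothing else is named, with each barrier counted from the minimum at the reactant end of the path. Overall, the step comes with a -50.8 kcal/mol reaction energy in free energy (low modes after Grimme, 1 atm) between the minima at the two ends of the path at ωB97M-V/def2-TZVP//B3LYP-D3(BJ)/def2-SVP in the gas phase. For the climb itself, the calculation finds a barrier of 10.5 kcal/mol in free energy (low modes after Grimme, 1 atm) above the minimum at the reactant end of the path at ωB97M-V/def2-TZVP//B3LYP-D3(BJ)/def2-SVP in the gas phase. The blind forecast of 27.0 kcal/mol for the barrier in free energy (low modes after Grimme, 1 atm) above the minimum at the reactant end of the path at ωB97M-V/def2-TZVP//B3LYP-D3(BJ)/def2-SVP in the gas phase lies 16.5 kcal/mol over the calculated value.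

What, then, do the bonds look like at the top of that climb? The charges are IAO charges and the bond orders are of Wiberg's kind, in the IAO basis, at B3LYP-D3(BJ)/def2-SVP. For the pair that breaks, you see a C5-N2 bond order of 0.63 at the transition state and a C8-N9 bond order of 0.61. Among the carbons, the computed structure has a C5-C3 bond order of 1.24, a C1-C8 bond order of 1.23 and a C3-C1 bond order of 1.44. The departing nitrogens show an N9-N2 bond order of 2.32.

How far have the two breaking bonds come? C5-N2 has covered 35% of the way to its product bond order, and C8-N9 has covered 37% of the way to its product bond order. C8-N9 and C5-N2 are about equally far along at the transition state. Along the path C8-N9 and C5-N2 change together, and along the path the bonds change in one stage. The two breaking bonds have made 36% of their change in bond order on average at the transition state, and the blind forecast that the transition state would be early holds: the transition state is early.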